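`C=[CH:7][NH:1][C:3](C)(C)[NH2:9]`

Four atoms carry the whole change: N1, C3, N9 and C7, and at the saddle point they close a ring of four. What has to be known about them? The reactant `C=[CH:7][NH:1][C:3](C)(C)[NH2:9]` holds two nitrogens on the carbon C3, which also bears two methyl groups. N1 is joined to the vinyl carbon C7, while N9 is a free amino group. The products are `C[C:3](C)=[NH:1]` and `C=[CH:7][NH2:9]`. Reading one side against the other, N9-C7 forms, N1-C7 breaks and C3-N9 breaks, while C3-N1 rises to a double bond. The vinyl group passes from one nitrogen to the other, and the molecule comes apart into two.

The saddle point and the minima on both sides of it were optimised at B3LYP-D3(BJ)/def2-SVP in the gas phase. A sceptic asks at once: how high is the barrier, and how does that number depend on the level at which the energy is taken? How much does it cost to reach the products? Before any energy, the convention: what follows is electronic energy at B3LYP-D3(BJ)/def2-SVP in the gas phase wherever nothing else is named, with each barrier counted from the minimum at the reactant end of the path.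

The climb comes out as a 70.8 kcal/mol barrier in electronic energy above the minimum at the reactant end of the path at B3LYP-D3(BJ)/def2-SVP in the gas phase. What do single points at the other levels say of the same step? Taking the levels name by name, the next calculation yields a 71.3 kcal/mol barrier in electronic energy above the minimum at the reactant end of the path at B3LYP/def2-SVP//B3LYP-D3(BJ)/def2-SVP in the gas phase. Then comes a 70.4 kcal/mol barrier in electronic energy above the minimum at the reactant end of the path at M06-2X/def2-TZVP//B3LYP-D3(BJ)/def2-SVP in the gas phase. The fourth entry is a 69.4 kcal/mol barrier in electronic energy above the minimum at the reactant end of the path at ωB97M-V/def2-TZVP//B3LYP-D3(BJ)/def2-SVP in the gas phase.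

And the two ends of the path? The geometry's own level has a reaction energy in electronic energy between the minima at the two ends of the path at B3LYP-D3(BJ)/def2-SVP in the gas phase that comes to 9.1 kcal/mol. Beside it stands a reaction energy in electronic energy between the minima at the two ends of the path at B3LYP/def2-SVP//B3LYP-D3(BJ)/def2-SVP in the gas phase that comes to 7.6 kcal/mol. The third level returns a reaction energy in electronic energy between the minima at the two ends of the path at M06-2X/def2-TZVP//B3LYP-D3(BJ)/def2-SVP in the gas phase that comes to 9.5 kcal/mol, and the fourth a reaction energy in electronic energy between the minima at the two ends of the path at ωB97M-V/def2-TZVP//B3LYP-D3(BJ)/def2-SVP in the gas phase that comes to 8.8 kcal/mol.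

How does each barrier stand against that of the geometry's own level? In electronic energy in the gas phase, the change from B3LYP-D3(BJ)/def2-SVP to B3LYP/def2-SVP//B3LYP-D3(BJ)/def2-SVP moves the barrier, counted from the minimum at the reactant end of the path, by 0.5 kcal/mol, which counts as about the same. In electronic energy in the gas phase, the change from B3LYP-D3(BJ)/def2-SVP to M06-2X/def2-TZVP//B3LYP-D3(BJ)/def2-SVP moves the barrier, counted from the minimum at the reactant end of the path, by 0.4 kcal/mol, which counts as about the same. In electronic energy in the gas phase, the change from B3LYP-D3(BJ)/def2-SVP to ωB97M-V/def2-TZVP//B3LYP-D3(BJ)/def2-SVP lowers the barrier, counted from the minimum at the reactant end of the path, by 1.4 kcal/mol.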